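What happens between this chlorinated diene and this cyclopropyl aldehyde, and how high is the barrier of that step?

Start by reading the groups off the drawing: `Cl[C:6]([CH:1]=[CH2:5])=[CH2:7].C1CC1[CH:8]=[O:4]>>Cl[C:6]1=[CH:1][CH2:5][C@H:8](C2CC2)[O:4][CH2:7]1`. The step drawn here, read from left to right, is a hetero-Diels-Alder reaction of a diene with a heterodienophile.

On the diene, the chlorine sits on C6, one of the two inner carbons, and the other inner carbon, C1, bears a hydrogen. The two ends of the diene are methylene carbons: C7 is attached to the chlorine-bearing C6, and C5 is attached to C1. The heterodienophile is the aldehyde. Its carbon C8 bears a hydrogen and a cyclopropyl ring, and its oxygen O4 carries no other group. That three-membered ring stands next to a reacting atom, and its own bonds are drawn the same on both sides of the arrow.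

Now the bonds. Two bonds form, both between the two molecules: C5-C8 joins one methylene end to the aldehyde carbon, and C7-O4 joins the other methylene end to the oxygen. Within the diene, C5-C1 drops to a single bond, C6-C7 drops to a single bond, and C1-C6 rises to a double bond. In the aldehyde, C8-O4 drops to a single bond. At the saddle point the reacting atoms form a ring of six atoms, and the transition state is endo.

New in the product is a six-membered ring holding one oxygen. Its one double bond carries the chlorine on C6, and C8 is a stereocentre bearing the cyclopropyl ring, a hydrogen and O4.

Counted from the separated molecules: electronic energies, gas phase, geometries from B3LYP-D3(BJ)/def2-SVP throughout. This step's barrier reads 25.1 kcal/mol at B3LYP-D3(BJ)/def2-SVP and 29.9 kcal/mol at ωB97M-V/def2-TZVP, a move by +4.8 kcal/mol. That move has a median of +5.2 kcal/mol in its class (638 steps computed alike) and runs from +1.3 kcal/mol to +9.4 kcal/mol in eight of ten: this step lies inside that span. In eight of ten or more of these steps the class's median, added to the barrier at B3LYP-D3(BJ)/def2-SVP, gave the barrier at ωB97M-V/def2-TZVP to within 4.2 kcal/mol: on a next step of the class computed alike allow for that much. For this step the sum is 30.3 kcal/mol and the barrier at ωB97M-V/def2-TZVP 29.9 kcal/mol: 0.4 kcal/mol apart, within the allowance.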